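The problem as it is set. Take the step `C=[C:9](/[N:1]=[CH:7]\O)[OH:4]>>C=[C:9]=[N:1][CH:7](O)[OH:4]`. How high is the barrier, and is the transition state early, central or late? The convention: energies are given in electronic energy at B3LYP-D3/TZVP in the gas phase, unless something else is named, and a barrier is counted from the reactant as the data set optimised it on its own. The energies are the RGD1 data set's own, at B3LYP-D3/TZVP; the set assigned the saddle point to this reaction with a trained classifier and reports no path followed from it at a DFT level; bond orders and charges are ours, at B3LYP-D3(BJ)/def2-SVP on the data set's geometries.

I begin with the drawn structures. The reactant is `C=[C:9]([OH:4])/[N:1]=[CH:7]\O`. O4 is a hydroxyl oxygen on C9. C9 also holds a double bond to a terminal methylene group and a single bond to N1. N1 is doubly bonded to C7, and C7 holds a hydroxyl group of its own. The product is `C=[C:9]=[N:1][CH:7](O)[OH:4]`. There O4 is on C7, and C7 holds two hydroxyl groups.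

Which bonds change? C7-O4 forms. C9-O4 breaks. C7-N1 drops to a single bond. C9-N1 rises to a double bond. I commit to that list. The hydroxyl group changes its carbon as a whole unit.

What kind of transition state? The reacting atoms are C9, N1, C7 and O4. They close a ring of four atoms, with O4 bonded to both carbons.

Now the geometry, before any number. The forecaster pictured O4 bridging the two carbons in a fairly symmetric arrangement. It reasoned that the bond to C9 should loosen late, so the breaking distance should be slightly shorter than the forming one.

For the two distances the calculation gives 1.73 Å for C7-O4 and 1.76 Å for C9-O4 at the transition state. On the forming bond: the forecast of 1.95 Å for C7-O4 came out 0.22 Å too long. On the breaking bond: the forecast of 1.85 Å for C9-O4 came out 0.09 Å too long, which counts as a hit.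

How far has each bond come? I need bond orders here, and charges are IAO charges and bond orders are Wiberg bond orders in the IAO basis, at B3LYP-D3(BJ)/def2-SVP on the data set's geometries. The saddle point shows a bond order of 0.57 for C7-O4 at the transition state and a bond order of 0.52 for C9-O4. In shares of the change: C7-O4 has made 58% of its change in bond order, and C9-O4 has made 49% of its change in bond order. For the pair, the two forming and breaking bonds have made 54% of their change in bond order on average. The two bonds to nitrogen come next, and the calculation gives a bond order of 1.13 for C7-N1 and a bond order of 1.51 for C9-N1. All four bonds enter one measure, and the calculation gives a synchronicity of 0.92 at the transition state. On the position, the transition state is central. That part of the question is done.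

Now the height. The forecaster reasoned that a four-centre migration of oxygen should be poorly aligned and therefore costly. It thought that the nitrogen lone pair and the hydroxyl group already on C7 would help to some degree. It also expected the product to lie above the reactant, and it argued that this would push the saddle point up.

For the climb the calculation gives a barrier of 53.9 kcal/mol in electronic energy at B3LYP-D3/TZVP in the gas phase (above the reactant as the data set optimised it on its own). On that number: the blind forecast of 46.0 kcal/mol for the barrier in electronic energy at B3LYP-D3/TZVP in the gas phase (above the reactant as the data set optimised it on its own) came out 7.9 kcal/mol too low.

Where does the product stand? The calculation gives a reaction energy of 10.7 kcal/mol in electronic energy at B3LYP-D3/TZVP in the gas phase (between the molecules of the two sides, each as the data set optimised it on its own). For the way back it gives a reverse barrier of 43.2 kcal/mol in electronic energy at B3LYP-D3/TZVP in the gas phase (above the product as the data set optimised it on its own).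

The answer: a barrier of 53.9 kcal/mol in electronic energy at B3LYP-D3/TZVP in the gas phase (above the reactant as the data set optimised it on its own); a central transition state.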